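Start with the ring of the reacting atoms at the saddle point of `Cl[C:9]1=[CH:2]CC[CH:3]=[CH:6]1.O=C(C(F)(F)F)[CH:1]=[CH2:5]>>O=C(C(F)(F)F)[C@H:1]1[C@H:2]2CC[C@H:3]([CH:6]=[C:9]2Cl)[CH2:5]1`: six atoms, running C2, C9, C6, C3, C5, C1.

The step drawn here, read from left to right, is a Diels-Alder reaction.

Reading the drawing, for later me. The carbon ring of `Cl[C:9]1=[CH:2]CC[CH:3]=[CH:6]1` has two double bonds, C2-C9 and C6-C3, linked by the single bond C9-C6. On the far side, two methylene groups connect C2 to C3. C9 carries the chlorine. In `[CH2:5]=[CH:1]C(=O)C(F)(F)F`, the double bond C1-C5 has a methylene end at C5, and C1 carries the trifluoroacetyl group. Two bonds form: C2-C1 forms and C3-C5 forms. C2-C9 drops to a single bond, C6-C3 drops to a single bond, C1-C5 drops to a single bond, and C9-C6 rises to a double bond. The drawn product `O=C([C@@H:1]1[CH2:5][C@H:3]2[CH:6]=[C:9](Cl)[C@@H:2]1CC2)C(F)(F)F` keeps the chlorine on C9 and the trifluoroacetyl group on C1.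

The saddle point, which is exo and has the trifluoroacetyl carbonyl group s-cis to the C1-C5 double bond, and the minima on both sides were optimised at B3LYP-D3(BJ)/def2-SVP in the gas phase. Every other level is a single point on those geometries, taken in this order: M06-2X/6-31G(d), then M06-2X/def2-TZVP, then ωB97X-D/def2-TZVP. Open questions: how high is the barrier at each level? What does the reaction energy come to at each? How far does each barrier lie from the one at the geometry's own level?

For the energies, the setting, unless another is named: electronic energy, B3LYP-D3(BJ)/def2-SVP, the gas phase, with a barrier measured from the separated molecules.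

The geometry's own level is the reference, with a barrier that comes to 6.3 kcal/mol in electronic energy above the separated molecules at B3LYP-D3(BJ)/def2-SVP in the gas phase. The first single point brings a barrier that comes to 10.6 kcal/mol in electronic energy above the separated molecules at M06-2X/6-31G(d)//B3LYP-D3(BJ)/def2-SVP in the gas phase. With the basis set changed, the second brings a barrier that comes to 14.2 kcal/mol in electronic energy above the separated molecules at M06-2X/def2-TZVP//B3LYP-D3(BJ)/def2-SVP in the gas phase. With that basis set kept and the functional changed, the third brings a barrier that comes to 15.9 kcal/mol in electronic energy above the separated molecules at ωB97X-D/def2-TZVP//B3LYP-D3(BJ)/def2-SVP in the gas phase.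

Now the reaction energies, in the same sequence. The reference entry is a -38.7 kcal/mol reaction energy in electronic energy between the separate, relaxed molecules of the two sides at B3LYP-D3(BJ)/def2-SVP in the gas phase. The first single point has a -43.8 kcal/mol reaction energy in electronic energy between the separate, relaxed molecules of the two sides at M06-2X/6-31G(d)//B3LYP-D3(BJ)/def2-SVP in the gas phase. The second has a -36.6 kcal/mol reaction energy in electronic energy between the separate, relaxed molecules of the two sides at M06-2X/def2-TZVP//B3LYP-D3(BJ)/def2-SVP in the gas phase. The third has a -37.6 kcal/mol reaction energy in electronic energy between the separate, relaxed molecules of the two sides at ωB97X-D/def2-TZVP//B3LYP-D3(BJ)/def2-SVP in the gas phase.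

Back to the barrier, each single point set against the reference. For the first, from B3LYP-D3(BJ)/def2-SVP to M06-2X/6-31G(d)//B3LYP-D3(BJ)/def2-SVP the barrier, counted from the separated molecules, rises by 4.3 kcal/mol; both barriers are in electronic energy in the gas phase. For the second, from B3LYP-D3(BJ)/def2-SVP to M06-2X/def2-TZVP//B3LYP-D3(BJ)/def2-SVP the barrier, counted from the separated molecules, rises by 7.9 kcal/mol; both barriers are in electronic energy in the gas phase. For the third, from B3LYP-D3(BJ)/def2-SVP to ωB97X-D/def2-TZVP//B3LYP-D3(BJ)/def2-SVP the barrier, counted from the separated molecules, rises by 9.6 kcal/mol; both barriers are in electronic energy in the gas phase.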